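In the nitrone `C=C/[CH:3]=[N+:8](/C)[O-:2]`, C3 carries a vinyl group and one hydrogen and is double-bonded to N8, which carries a methyl group and the positive formal charge. O2, the other neighbour of N8, carries the negative formal charge. The partner `c1coc(C[C:7]#[CH:4])n1` is a terminal alkyne: C4 carries one hydrogen, and C7 carries a methylene group that links the triple bond to an oxazole ring, at the ring carbon lying between the ring oxygen and the ring nitrogen. Two bonds form in this step. C3-C4 forms between the vinyl-bearing carbon of the nitrone and the terminal alkyne carbon, and O2-C7 forms between the negatively charged oxygen and the substituted alkyne carbon. In the same step C3-N8 drops to a single bond, and C4-C7 goes from a triple bond to a double bond. The product `C=C[C@H:3]1[N:8](C)[O:2][C:7](Cc2ncco2)=[CH:4]1` carries no formal charges and holds a new five-membered ring of three carbons, one nitrogen and one oxygen, with C3 now a stereocentre.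

55 reactions that we have computed ourselves make up a card (the numbers of one class's reactions, counted together) of this reaction's class: each is, as drawn, a 1,3-dipolar cycloaddition of a nitrone to an alkyne; these reactions all pair a nitrone with a terminal alkyne; for each the path counted is the one that bonds the substituted carbon of the alkyne to the oxygen end of the dipole. Energies are electronic energies at ωB97M-V/def2-TZVP//B3LYP-D3(BJ)/def2-SVP in the gas phase; a barrier counts from the separated molecules. 10.6 kcal/mol is the card's median barrier, and 8.0 kcal/mol to 12.7 kcal/mol holds eight of ten of its barriers. As an estimate for a member left out, the median of the others has a mean absolute error of 1.5 kcal/mol; for 67% of the members it lies within two kcal/mol. The other members' median gives this reaction 10.5 kcal/mol. 13.0 kcal/mol is the barrier from this reaction's own calculation. Among the card's barriers this one lies over the upper end of the span that holds eight of ten. The estimate stands 2.5 kcal/mol too low, which is larger than the 1.5 kcal/mol that the card errs by on the mean. At the saddle point, for C3-C4 eight of ten of the card's reactions have 2.13 Å to 2.20 Å, the card estimates 2.16 Å, and the calculation gives 2.20 Å; for O2-C7 eight of ten of the card's reactions have 2.07 Å to 2.24 Å, the card estimates 2.16 Å, and the calculation gives 2.06 Å.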